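The groups on and next to the reacting atoms can be read from the drawing: `CC[N:8]=[N+:7]=[N-:5].C[C:1](C)=[CH:3][N+](=O)[O-]>>CC[N:8]1[N:7]=[N:5][C:1](C)(C)[C@@H:3]1[N+](=O)[O-]`. The step drawn here, read from left to right, is a 1,3-dipolar cycloaddition of an azide to an alkene. The azide is a chain of three nitrogens, N8, N7 and N5, drawn with double bonds along it. An ethyl group sits on N8, N7 carries the positive formal charge, and the terminal atom N5 carries the negative one and bears no substituent. The alkene has its double bond between C1 and C3. C1 bears two methyl groups and no hydrogen, while C3 bears one hydrogen and a nitro group. Two bonds form in the step: N8-C3 forms between the ethyl-bearing nitrogen and the nitro-bearing carbon, and N5-C1 forms between the terminal nitrogen and the carbon with the two methyl groups. N8-N7 drops to a single bond, and so does C3-C1. The product has a five-membered ring running N8, N7, N5, C1, C3, with the formal charges on N7 and N5 gone, and C3 is drawn there with a defined configuration. Each barrier stands above the separated molecules; every barrier here is an electronic energy at B3LYP-D3(BJ)/def2-SVP; nothing was optimised in a solvent model: the gas-phase geometries are kept, and the energy in such a model is computed on them as they are. This step has a barrier of 16.6 kcal/mol in a conductor-like polarizable continuum model of acetonitrile and one of 15.5 kcal/mol in the SMD (solvation model based on density) continuum model of acetonitrile: a change of -1.1 kcal/mol. In the class as counted, 647 steps, the barrier shifts by a median of -1.4 kcal/mol, in eight of ten steps by -1.7 kcal/mol to -1.0 kcal/mol; this step belongs to those counted and lies within that span. For a further step that belongs to this class, the barrier in the SMD model of acetonitrile is estimated as the one in the conductor-like model of acetonitrile less 1.4 kcal/mol, plus or minus 0.4 kcal/mol, the span's greatest distance from the median; no error of a continuum model is in that margin, only the spread of the shift. On the present step 16.6 kcal/mol less 1.4 kcal/mol comes out at 15.2 kcal/mol, while the SMD model of acetonitrile gives 15.5 kcal/mol; the gap, 0.3 kcal/mol, lies inside the margin; the barrier in the conductor-like model of acetonitrile, left as it is, lies 1.1 kcal/mol from the value computed in the SMD model of acetonitrile.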